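The step as drawn is `C=[C:8]([CH:1]=[O:9])[CH:5](C)N.C[OH:7]>>C=[C:8]([O:7]C)[CH:1]([OH:9])[CH:5](C)N`. A class here gathers steps in which the same bonds change; in this step a carbon-carbon bond forms, a carbon-oxygen bond forms, a hydrogen-oxygen bond forms, a carbon-carbon bond breaks, a hydrogen-oxygen bond breaks and a carbon-oxygen double bond becomes a single bond; its fellow members are steps that start from two molecules, from a public data set, recomputed here. Membership goes by the changing bonds and by which of them share an atom, not by what else the molecules bear; the largest member has 10 non-hydrogen atoms. The bonds C1-C5, C8-O7 and O9-H7 have to form, C5-C8 and O7-H7 have to break, and C1-O9 drops to a single bond. In the aldehyde reactant, C1 is the formyl carbon: it bears one hydrogen, the double bond to O9 and a single bond to C8. C8 is an alkene carbon; beyond C1 it bears a terminal methylene group through a double bond and has a single bond to C5. C5 is a saturated carbon with one hydrogen, a methyl group and an amino group. The second reactant is methanol, in which O7 bears a methyl group and H7. At the saddle point of this step the reacting atoms form a ring of six atoms. New in the product are an alcohol carbon and a methoxy group on the alkene carbon: C1 bears its hydrogen, C8, C5 and the hydroxyl group made of O9 and the former H7, and C8 bears the methoxy group of O7 in place of C5. Counted from the separated molecules: electronic energies, gas phase, geometries from B3LYP-D3(BJ)/def2-SVP throughout. The barrier of this step: 73.7 kcal/mol at M06-2X/def2-TZVP; 74.3 kcal/mol at ωB97M-V/def2-TZVP; the move, +0.6 kcal/mol. Of its class 33 steps are computed alike: for them that move has a median of -0.2 kcal/mol, and eight of ten lie between -0.8 kcal/mol and +0.6 kcal/mol: this step lies at the upper edge of that span. The class's median move is small, -0.2 kcal/mol, so it is the allowance that counts; take the barrier at M06-2X/def2-TZVP of a next step computed alike and add the median of its class; the barrier at ωB97M-V/def2-TZVP should lie within 0.8 kcal/mol of that: in the class itself that held for eight of ten or more of the steps. Left as it stands, this step's 73.7 kcal/mol at M06-2X/def2-TZVP lies 0.6 kcal/mol from its barrier at ωB97M-V/def2-TZVP; once the median is added the distance is 0.8 kcal/mol (the sum: 73.5 kcal/mol): within the allowance; on this step the median added makes the miss larger, not smaller. The 33 steps counted include this step.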